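The question: which bonds change in the step below, how far is its barrier corrected, and in which direction?

As drawn, the step is `O=[C:3]1[CH:9]=[C:5](c2ccccc2)[C@H:4]1c1ccncc1>>O=[C:3]=[CH:9]/[C:5](c1ccccc1)=[CH:4]/c1ccncc1`.

The phenyl group sits on C5, one of the two alkene carbons of the reactant, and a pyridine ring sits on C4, bonded through the ring carbon across from its nitrogen. C4 also bears one hydrogen and is the one stereocentre of the molecule. C9, the other alkene carbon, bears one hydrogen, and C3 is the carbonyl carbon, with oxygen as its only partner outside the carbon ring.

The step drawn here, read from left to right, is an electrocyclic ring opening of a cyclobutenone to a vinylketene.

The reactant holds a ring of four carbons: a carbonyl carbon, two alkene carbons and one saturated carbon. Going round it, C3 is joined to C9, C9 to C5 by the double bond, C5 to C4, and C4 back to C3. C3-C4 breaks; this single bond links the carbonyl carbon to the saturated carbon. C3-C9 rises to a double bond, and C3 now bears two double bonds, one to oxygen and one to C9: this is the ketene unit of the open chain. C5-C4 rises to a double bond, which links the carbon bearing the phenyl group to the carbon bearing the pyridine ring, and C4 is no longer a stereocentre. C9-C5 drops to a single bond and joins the ketene unit to this new alkene. The phenyl group, the pyridine ring and the hydrogens on C9 and C4 stay on the atoms that carried them.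

In this class one molecule passes through the saddle point; level, geometries and harmonic frequencies: B3LYP-D3(BJ)/def2-SVP, gas phase; both barriers count from the minimum at the reactant end of the path. The energy that vibrations keep at absolute zero, the zero-point energy, differs between starting point and saddle point: that difference is added. A correction of -1.6 kcal/mol leads from 19.8 kcal/mol in electronic energy to 18.2 kcal/mol with zero-point energy. Over 96 counted reactions of the class: a median of -1.6 kcal/mol, -1.8 kcal/mol to -1.4 kcal/mol for four in five. Taking 1.6 kcal/mol off the electronic barrier of each of these reactions gave the one with zero-point energy to within 0.2 kcal/mol in at least four cases in five: the margin to keep. For this reaction the median correction gives 18.2 kcal/mol, the computed barrier 18.2 kcal/mol: a gap of 0.0 kcal/mol, inside the margin.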